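Take the step as drawn, `C[N+:6](=[NH:9])[NH-:1].[CH:4]#[CH:2]>>C[N:6]1[NH:9][CH:4]=[CH:2][NH:1]1`, and read off what sits on the reacting atoms: a methyl group on the middle nitrogen N6, one hydrogen on each of the outer nitrogens N9 and N1, and one hydrogen on each of the carbons C4 and C2. The step drawn here, read from left to right, is a 1,3-dipolar cycloaddition of an azimine to an alkyne.

What do you have on the left? The azimine `C[N+:6](=[NH:9])[NH-:1]` is a chain of three nitrogens, N9, N6 and N1. N6 carries the formal positive charge and N1 the formal negative charge. N6 is double-bonded to N9 and single-bonded to N1, so the drawing tells you the two outer nitrogens apart, although each bears one hydrogen. The alkyne `[CH:4]#[CH:2]` has two carbons, C4 and C2, joined by a triple bond, and its two ends are alike as drawn.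

Which bonds must change? Two bonds form, N9-C4 and N1-C2, and each joins an outer nitrogen to an alkyne carbon. N9-N6 drops to a single bond. C4-C2 drops to a double bond. N6-N1 is drawn single on both sides of the arrow. So N6, N9, C4, C2 and N1 are the reacting atoms, and at the saddle point they form a ring of five atoms.

And what is new on the right? The product `C[N:6]1[NH:9][CH:4]=[CH:2][NH:1]1` is a five-membered ring closed by those two new bonds. The formal charges on N6 and N1 are gone, N6 keeps its methyl group, N9 and N1 keep their hydrogens, and the double bond now lies between C4 and C2, each of which still bears its hydrogen.

Barriers from the separated molecules, in electronic energy, in the gas phase, on geometries optimised at B3LYP-D3(BJ)/def2-SVP. This step's barrier is 15.2 kcal/mol at B3LYP/def2-SVP and 10.5 kcal/mol at B3LYP-D3(BJ)/def2-SVP: it moves by -4.7 kcal/mol. In its class, 279 steps computed alike, the same change comes to -8.8 kcal/mol in the median and to between -10.2 kcal/mol and -7.5 kcal/mol in eight of ten: this step lies over the upper end of that span. The barrier at B3LYP/def2-SVP with the class's median added came within 1.4 kcal/mol of the barrier at B3LYP-D3(BJ)/def2-SVP in eight of ten or more of these steps: allow for as much on a next step of the class. For this step the sum is 6.4 kcal/mol and the barrier at B3LYP-D3(BJ)/def2-SVP 10.5 kcal/mol: 4.1 kcal/mol apart, outside the allowance; taken as it is, the barrier at B3LYP/def2-SVP misses that at B3LYP-D3(BJ)/def2-SVP by 4.7 kcal/mol; this step is itself among the 279 steps counted.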